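`O=S(=O)(c1ccccc1)[CH:5]=[N+:7]=[N-:6].FC(F)[C:9]#[CH:8]`

All four diazo compounds in this series meet the same alkyne, `[CH:8]#[C:9]C(F)F`, in which C9 bears a difluoromethyl group and C8 bears a hydrogen. In the diazo unit, C5 bears one hydrogen and the group that varies, N7 stands next to C5, and N6 is the terminal nitrogen. The phenylsulfonyl member, `[N-:6]=[N+:7]=[CH:5]S(=O)(=O)c1ccccc1`, has a sulfur atom directly on C5, and that sulfur carries two oxygens and a phenyl ring. The 4-chlorophenyl member, `[N-:6]=[N+:7]=[CH:5]c1ccc(Cl)cc1`, and the phenyl member, `[N-:6]=[N+:7]=[CH:5]c1ccccc1`, both have a ring carbon on C5, and they differ in the chlorine at the ring position opposite that carbon. The tert-butyl member, `CC(C)(C)[CH:5]=[N+:7]=[N-:6]`, has on C5 a carbon that carries three methyl groups. In every member the varied group sits directly on a reacting atom, and C5 becomes bonded to C9, the alkyne carbon that bears the difluoromethyl group.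

The reaction as drawn for the phenylsulfonyl member is `O=S(=O)(c1ccccc1)[CH:5]=[N+:7]=[N-:6].FC(F)[C:9]#[CH:8]>>O=S(=O)(c1ccccc1)[C@@H:5]1[N:7]=[N:6][CH:8]=[C:9]1C(F)F`. Two bonds form, C5-C9 and N6-C8, and the reacting atoms C5, N7, N6, C8 and C9 make up a ring of five atoms at the transition state. In the drawn product, C5-N7 drops to a single bond, and the triple bond between C9 and C8 has become a double bond. The varied group stays on C5, which is now a ring atom bonded to N7 and C9.

From the structures alone, the forecaster reasoned that the two fluorines would make the alkyne electron-poor. It argued that the barrier should then depend on how well the carbon end of the diazo unit could donate. The phenylsulfonyl group was expected to draw negative character away from C5 and so to give the highest barrier. The two aryl members were expected to lie in between. The forecaster thought that the phenyl ring would conjugate with C5, and that this stabilization would be partly lost at the transition state. The para chlorine should pull a little density away from C5 and place the 4-chlorophenyl member slightly above the phenyl member. The forecaster judged that the tert-butyl group would leave C5 fully nucleophilic, and that this gain would outweigh the cost of its size next to the difluoromethyl group. The forecaster concluded that the barriers would rise from tert-butyl through phenyl and 4-chlorophenyl to phenylsulfonyl.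

For the numbers from here on, unless something else is named, an energy here is an electronic energy at ωB97M-V/def2-TZVP on geometries from B3LYP-D3(BJ)/def2-SVP in the gas phase, and a barrier is counted from the separated molecules. The blind forecast that the barriers would rise in the order the tert-butyl member, the phenyl member, the 4-chlorophenyl member and the phenylsulfonyl member holds as far as the calculation tells them apart: in rising order of the barrier in electronic energy above the separated molecules at ωB97M-V/def2-TZVP//B3LYP-D3(BJ)/def2-SVP in the gas phase: the tert-butyl member, 9.1 kcal/mol; the phenyl member, 11.0 kcal/mol, and the 4-chlorophenyl member, 11.3 kcal/mol, about the same; the phenylsulfonyl member, 14.5 kcal/mol. The calculation gives the series a range of 5.4 kcal/mol between the lowest and the highest value of the barrier in electronic energy above the separated molecules at ωB97M-V/def2-TZVP//B3LYP-D3(BJ)/def2-SVP in the gas phase in the series, and next to it comes a range of 4.3 kcal/mol between the lowest and the highest value of the barrier in electronic energy above the separated molecules at B3LYP-D3(BJ)/def2-SVP in the gas phase in the series.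

Computed reaction energies come next. In rising order of the reaction energy in electronic energy between the separate, relaxed molecules of the two sides at ωB97M-V/def2-TZVP//B3LYP-D3(BJ)/def2-SVP in the gas phase: the tert-butyl member, -62.2 kcal/mol; the phenylsulfonyl member, -58.9 kcal/mol; the phenyl member, -56.8 kcal/mol, and the 4-chlorophenyl member, -56.5 kcal/mol, about the same. Does the reaction energy go along with the barrier here? Among the four members, in three of the five pairs that differ in both, the lower barrier in electronic energy above the separated molecules at ωB97M-V/def2-TZVP//B3LYP-D3(BJ)/def2-SVP in the gas phase goes with the lower reaction energy between the separate, relaxed molecules of the two sides, in the other two with the higher: the two do not go one way together. The structures at the saddle point come next. By bond order is meant the Wiberg bond order in the IAO basis, by charge the IAO charge, at B3LYP-D3(BJ)/def2-SVP. The transition state is early in all four members. At the carbon end of the diazo unit, in rising order of the length of C5-C9 at the transition state: the phenylsulfonyl member, 2.24 Å, and the 4-chlorophenyl member, 2.25 Å, and the phenyl member, 2.25 Å, about the same; the tert-butyl member, 2.31 Å. At the nitrogen end, in rising order of the length of N6-C8 at the transition state: the 4-chlorophenyl member, 2.27 Å, and the phenyl member, 2.27 Å, and the tert-butyl member, 2.29 Å, about the same; the phenylsulfonyl member, 2.33 Å. At the transition state of the phenyl member, C5-C9 and N6-C8 are about equally far along, and C5-C9 and N6-C8 are about equally far along at the transition state of the 4-chlorophenyl member.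

The charges on the ring atoms close the comparison. At the atom that carries the varied group, in rising order of the charge on C5 at the transition state: the phenylsulfonyl member, -0.37 e; the tert-butyl member, -0.14 e, and the 4-chlorophenyl member, -0.12 e, and the phenyl member, -0.12 e, about the same. By this measure, the expectation that the phenylsulfonyl group would draw negative character away from C5 does not hold, as C5 is most negative in that member. Elsewhere in the ring, the phenylsulfonyl member has a charge of -0.06 e on N6 at the transition state of the phenylsulfonyl member, a charge of -0.09 e on C9 and a charge of -0.21 e on C8. The tert-butyl member has a charge of -0.09 e on N6 at the transition state of the tert-butyl member, a charge of -0.12 e on C9 and a charge of -0.21 e on C8. The phenyl member has a charge of -0.08 e on N6 at the transition state of the phenyl member, a charge of -0.11 e on C9 and a charge of -0.20 e on C8.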